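The forecaster reasoned from `CC(C)(CC#N)[C:6]#[CH:5].C[S:4][OH:8]>>CC(C)(CC#N)[C:6](=[CH2:5])[S@:4](C)=[O:8]` that the sulfur end should lead.

The step drawn here, read from left to right, is a syn addition of a sulfenic acid to an alkyne over five centres, giving the vinyl sulfoxide.

Partner A is `[CH:5]#[C:6]C(C)(C)CC#N`, which bears C5 and C6, and partner B is `C[S:4][OH:8]`, which bears H8, S4 and O8. Partner A ends in a terminal alkyne, and C6 is joined to a quaternary carbon that carries two methyl groups and a cyanomethyl arm. In partner B the sulfur S4 carries a methyl group and O8, and O8 bears H8. Comparing the two sides of the drawing, two bonds form, C6-S4 and C5-H8, and one breaks, O8-H8. The triple bond C5-C6 on the left is drawn as a double bond on the right, and the single bond S4-O8 also becomes a double bond.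

What should the transition state look like? The forecaster reasoned that soft, polarizable sulfur would engage the alkyne pi system through its lone pair before the proton had moved far. The C6-S4 bond should be moderately stretched at that point, and the O8-H8 bond should be only slightly elongated. The forecaster concluded that this asymmetric but simultaneous change would make a central transition state.

How high should the climb be? The forecaster argued that the linear alkyne must bend on the way. It reasoned that the quaternary carbon on C6 would hamper the approach of the sulfur and raise the barrier slightly. A cyclic proton transfer should carry a cost of its own. The forecaster inferred a figure for the electronic barrier from these costs.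

Is there one saddle point to look at? The structure carries a single imaginary frequency of 893i cm-1, and the path has a single stage. What moves in that mode? Of the stretching of the three forming and breaking bonds in the imaginary mode, C5-H8 makes up 54%. Of the stretching of the three forming and breaking bonds in the imaginary mode, O8-H8 makes up 45%. For the carbon-sulfur bond, of the stretching of the three forming and breaking bonds in the imaginary mode, C6-S4 makes up 1%.

Now the contact between sulfur and carbon. The path closes with C6-S4 measuring 1.86 Å at the product end of the path. The optimised structure has C6-S4 measuring 2.41 Å at the transition state. The forecast of 2.50 Å for C6-S4 came out 0.09 Å too long, which counts as a hit.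

The proton comes next. The path opens with O8-H8 measuring 0.98 Å at the reactant end of the path. The saddle point shows O8-H8 measuring 1.16 Å at the transition state. The forecast of 1.15 Å for O8-H8 came out 0.01 Å too short, which counts as a hit. On the receiving carbon the structure shows C5-H8 measuring 1.44 Å, and then C5-H8 measuring 1.10 Å at the product end of the path.

By bond order is meant the Wiberg bond order in the IAO basis, at B3LYP-D3(BJ)/def2-SVP. How far has each bond come? The computed structure shows a bond order of 0.51 for O8-H8 at the transition state and a bond order of 2.35 for C5-C6. For the two new bonds, the bond order of C5-H8 at the transition state, 0.37, and that of C6-S4, 0.38, are about the same. On a scale of progress, C6-S4 has made 45% of its change in bond order at the transition state. For the proton, C5-H8 has made 38% of its change in bond order, and O8-H8 has made 39% of its change in bond order. At the transition state, O8-H8 and C5-H8 are about equally far along, and along the path O8-H8 and C5-H8 change together. On average the three forming and breaking bonds stand at 41% of their change in bond order at the transition state. The blind forecast that the transition state would be central holds: this is a central transition state.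

That leaves the energy. Energies are given in electronic energy at ωB97M-V/def2-TZVP//B3LYP-D3(BJ)/def2-SVP in the gas phase, unless something else is named, and a barrier is counted from the separated molecules. Between the two sides of the step lies a reaction energy of -28.2 kcal/mol in electronic energy between the separate, relaxed molecules of the two sides at ωB97M-V/def2-TZVP//B3LYP-D3(BJ)/def2-SVP in the gas phase.

What does it cost to bring the partners into the shape of the saddle point, and what comes back from their contact? The 22.2 kcal/mol of electronic energy to distort partner A, the 18.8 kcal/mol of electronic energy to distort partner B and the electronic interaction energy of -34.5 kcal/mol between them add up to the barrier of 6.5 kcal/mol in electronic energy above the separated molecules at B3LYP-D3(BJ)/def2-SVP in the gas phase.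

What does a surrounding medium do to the climb? Going from the gas phase to the SMD (solvation model based on density) continuum model of toluene at B3LYP-D3(BJ)/def2-SVP, in electronic energy, raises the barrier, counted from the separated molecules, by 1.7 kcal/mol. Going from the gas phase to the SMD (solvation model based on density) continuum model of acetonitrile at B3LYP-D3(BJ)/def2-SVP, in electronic energy, raises the barrier, counted from the separated molecules, by 2.2 kcal/mol.

How high is the barrier when the method of the energy changes? Keeping the structures of the saddle point and of the minima on both sides as B3LYP-D3(BJ)/def2-SVP gave them, the barrier in electronic energy above the separated molecules in the gas phase is 6.5 kcal/mol at B3LYP-D3(BJ)/def2-SVP, 6.8 kcal/mol at B3LYP-D3(BJ)/6-31G(d), 4.2 kcal/mol at PBE0-D3(BJ)/def2-SVP, 15.7 kcal/mol at ωB97X-D/6-311+G(d,p) and 13.0 kcal/mol at ωB97M-V/def2-TZVP. The blind forecast of 25.0 kcal/mol for the barrier in electronic energy above the separated molecules at ωB97M-V/def2-TZVP//B3LYP-D3(BJ)/def2-SVP in the gas phase came out 12.0 kcal/mol too high.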